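`[NH:1]([c:3]1cc2cn[nH]c2cc1)[C:2](=[O:6])[C:5]1[C@H](N=C(c2ccc(nc2)C(F)(F)F)NC=1C)c1ccc(F)cc1` From the trifluoromethyl-bearing pyridine ring at one end, the structure runs into a six-membered ring with two nitrogens, which also carries a fluorophenyl group and a methyl group. Ring atom C5 is bonded to the carbonyl carbon C2, which holds O6 and N1. Atom N1 carries H1 and C3, and C3 belongs to the six-membered half of an indazole ring. The moving part is C2-N1. What happens here is a rotation around the carbon-nitrogen bond in an N-aryl amide. Four atoms frame the turn: O6 and C5 on the carbonyl side, H1 and C3 on the nitrogen side. Behind geometries and energies stands the neural network potential OrbMol v2.

The forecaster, given the drawing, the type of step and a note on the start but no number, took the start for the usual extended arrangement of a secondary amide, with the aryl ring beside the compact carbonyl oxygen, able to stay in the amide plane and touch O6 through an ortho hydrogen. At the end, the forecaster reasoned, H1 would sit beside O6 and the indazole would be pushed towards C5, its neighbour's methyl group and the crowded ring bearing the fluorophenyl group, although the acyl plane, already twisted against that ring, would soften the clash and the aryl group could turn away at some cost in conjugation. That end was therefore judged to lie above the start, by a little more than in a simple anilide. The barrier was traced to breaking the overlap between the nitrogen lone pair and the carbonyl, and it was thought lower than in an ordinary alkyl amide: the aryl group drew on the lone pair, the ring enamine nitrogen pushed electron density through C5 into the carbonyl, and twisting released strain. The gas phase, offering no polar surroundings to stabilise the planar dipolar form, pointed the same way. At the saddle point, C2-N1 was pictured as losing its partial double-bond character and stretching.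

Values are gas-phase electronic energy, measured from the first minimum. The path passes a saddle point 15.2 kcal/mol above the start. The path was followed from one starting conformer. The second minimum sits 2.7 kcal/mol above the first, which leaves 12.5 kcal/mol for the reverse step. The side of O6 is held by C3 at the outset and by H1 at the finish. At the outset the dihedral angle O6-C2-N1-H1 is about 170°, at the top 71°, at the finish about 5°. At the outset the torsion angle O6-C2-N1-C3 is about 0°, at the top -61°, at the finish about -165°. At the top C3 and H1 straddle the carbonyl plane and lean toward O6. C2-N1 comes to 1.45 Å at the top, against 1.37 Å at the outset and 1.37 Å at the finish. At the top the sum of the three bond angles at N1 comes to about 340°; it is 359° at the outset and 360° at the finish. Just one of the two paths over the top was followed. C2-C5 measures 1.46 Å at the top, against 1.49 Å at the outset and 1.49 Å at the finish, and at the outset C2-O6 is 1.22 Å, at the top 1.21 Å, at the finish 1.22 Å. The group joined through C5-C2 turns as well, and a turn about N1-C3 comes with the motion. OrbMol v2 aims to copy ωB97M-V in def2-TZVPD. The forecast can now be scored. The guess for the barrier, 15.5 kcal/mol, lay 0.3 kcal/mol too high, and the guess for the end minus the start, 4.5 kcal/mol, turned out 1.8 kcal/mol too high. For the axis at the saddle point the guess stood at 1.44 Å, 0.01 Å too short.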